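Question: for the fragmentation `[H]/[N:7]=[C:1](\N)[C:8](/C=C\C)=[CH2:5]>>[NH2+]=[C-:1][NH2:7].C/C=C\[C:8]#[CH:5]`, how high is the barrier at each of the levels applied to it, and by how much does each other level shift it against the level of the geometry?

At the saddle point the reacting atoms form a ring of five: C1, C8, C5, H5 and N7. The ring can be read from the labelled reactant `[H]/[N:7]=[C:1](\N)[C:8](/C=C\C)=[CH2:5]`. N7 is the imine nitrogen, doubly bonded to C1. C1 also carries an amino group and is joined to C8. C8 bears the propenyl chain and is doubly bonded to the terminal methylene carbon C5, and H5 is one of the hydrogens on C5. Going round the ring, H5 leaves its carbon for the nitrogen: C5-H5 breaks and N7-H5 forms. In the same step C1-C8 breaks, so the molecule falls into two parts. One part is `[NH2:7][C-:1]=[NH2+]`, in which C1 keeps its two nitrogen neighbours and has no third partner; as drawn, C1-N7 drops to a single bond and the bond from C1 to the other nitrogen rises to a double bond. The other part is the enyne `[CH:5]#[C:8]/C=C\C`, in which C8-C5 is drawn as a triple bond.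

Two bonds break and one forms, and one carbon is left with two substituents. How high is the saddle point above the reactant? How much energy separates the two ends of the path? What does each of the other levels make of both quantities?

Before any energy, the convention: barriers are counted from the minimum at the reactant end of the path; unless something else is named they are given in electronic energy, in the gas phase, at B3LYP-D3(BJ)/def2-SVP. The saddle point and the minima on both sides of it were optimised at that level, and every other level is a single point on those structures.

The barriers come next: with the saddle point and the minima on both sides kept as optimised at B3LYP-D3(BJ)/def2-SVP, the barrier in electronic energy above the minimum at the reactant end of the path in the gas phase comes to 75.3 kcal/mol at B3LYP-D3(BJ)/def2-SVP, 74.2 kcal/mol at B3LYP/def2-SVP and 76.6 kcal/mol at ωB97M-V/def2-TZVP.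

Then the reaction energies, in the same order of levels. At the level of the geometries the calculation finds a reaction energy in electronic energy between the minima at the two ends of the path at B3LYP-D3(BJ)/def2-SVP in the gas phase that comes to 57.7 kcal/mol. The second level yields a reaction energy in electronic energy between the minima at the two ends of the path at B3LYP/def2-SVP//B3LYP-D3(BJ)/def2-SVP in the gas phase that comes to 54.1 kcal/mol. The third level has a reaction energy in electronic energy between the minima at the two ends of the path at ωB97M-V/def2-TZVP//B3LYP-D3(BJ)/def2-SVP in the gas phase that comes to 54.8 kcal/mol.

What remains is the shift of the barrier against the geometry's own level. For the second level, in electronic energy in the gas phase, the change from B3LYP-D3(BJ)/def2-SVP to B3LYP/def2-SVP//B3LYP-D3(BJ)/def2-SVP lowers the barrier, counted from the minimum at the reactant end of the path, by 1.2 kcal/mol. For the third level, in electronic energy in the gas phase, the change from B3LYP-D3(BJ)/def2-SVP to ωB97M-V/def2-TZVP//B3LYP-D3(BJ)/def2-SVP raises the barrier, counted from the minimum at the reactant end of the path, by 1.3 kcal/mol.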